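`C[n:2]1[n:7][n:1][c:6](-c2ccccc2-c2ccccc2F)[n:9]1`

Two bonds have to break, C6-N1 and N2-N7, in the step drawn as `C[n:2]1[n:7][n:1][c:6](-c2ccccc2-c2ccccc2F)[n:9]1>>C[N-:2][N+:9]#[C:6]c1ccccc1-c1ccccc1F.[N:7]#[N:1]`; the drawing marks no bond that has to be made between atoms previously apart. The step drawn here, read from left to right, is a loss of dinitrogen from a 2,5-disubstituted tetrazole to a nitrile imine.

The reactant is a five-membered ring of four nitrogen atoms and one carbon atom. Read around the ring, the atoms run N2, N7, N1, C6, N9 and back to N2. N2 carries the methyl group. C6 carries a benzene ring with a second benzene ring at its ortho position, and that second ring holds a fluorine atom ortho to the link between the two. Both bonds that break belong to the five-membered ring, and each ends at one atom of the same adjacent pair: C6-N1 at N1, N2-N7 at N7. Cutting both therefore releases N7 and N1 as dinitrogen, drawn with a triple bond between them. The other fragment is an open chain in which N9 keeps both of its ring neighbours, N2 and C6. In that chain, N2 bears a formal negative charge and N9 a formal positive charge, and a triple bond is drawn between C6 and N9. The step has one reactant and two products.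

Throughout, unless something else is named, an energy here is an electronic energy at B3LYP-D3(BJ)/def2-SVP in the gas phase, and a barrier is counted from the minimum at the reactant end of the path. Likewise, by bond order is meant the Wiberg bond order in the IAO basis.

Following the path from its reactant end, the atoms to watch are the pairs C6 and N1, and N2 and N7. In the calculation, at 3% of the stretch of the path in which the bonds change the electronic energy at B3LYP-D3(BJ)/def2-SVP in the gas phase is 10.1 kcal/mol above the minimum at the reactant end of the path, with C6-N1 at 1.38 Å (bond order 1.26), N2-N7 at 1.45 Å (1.16).

Where does the transition state lie? The transition state comes at 55% of the stretch of the path in which the bonds change.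

How far have the bond changes come at that saddle point? Judged by how far the bond changes have come at the transition state, 68% on average (under 40% early, over 60% late), the transition state is late; the per cent of the stretch says where it lies on the way, which is another measure.

How high does the saddle point stand? The climb to it comes out as a 42.1 kcal/mol barrier in electronic energy above the minimum at the reactant end of the path at B3LYP-D3(BJ)/def2-SVP in the gas phase, and as a 50.3 kcal/mol barrier in electronic energy above the minimum at the reactant end of the path at ωB97M-V/def2-TZVP//B3LYP-D3(BJ)/def2-SVP in the gas phase.

Along the path the bonds change in one stage.

On the product side of the saddle point, the atoms to look at are again C6 and N1, and N2 and N7. On the computed path, at 98% of the stretch of the path in which the bonds change the electronic energy at B3LYP-D3(BJ)/def2-SVP in the gas phase is 29.4 kcal/mol above the minimum at the reactant end of the path, with C6-N1 at 2.39 Å (bond order 0.09), N2-N7 at 2.54 Å (0.08). At 98% of that stretch the path is not yet at its end: the energy there lies 7.8 kcal/mol above the minimum at the product end of the path. The calculation gives a 21.6 kcal/mol reaction energy in electronic energy between the minima at the two ends of the path at B3LYP-D3(BJ)/def2-SVP in the gas phase.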